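The bonds to make in `C[c:1]1[n:8][n:9][cH:5][n:7][n:10]1.COC[C:6]#[CH:2]>>COC[C:6]1=[CH:2][C@:1]2(C)[N:8]=[N:9][C@H:5]1[N:7]=[N:10]2` are C1-C2 and C5-C6, and none breaks outright as drawn. As drawn, from left to right, this step is a Diels-Alder reaction of an azine with an alkyne. The azine `C[c:1]1[n:8][n:9][cH:5][n:7][n:10]1` is a six-membered ring of four nitrogens and two carbons, running C1, N8, N9, C5, N7, N10. C1 carries a methyl group and C5 carries a hydrogen. The alkyne `[CH:2]#[C:6]COC` has a hydrogen on its end carbon C2, while C6 carries a methoxymethyl group. The product `COC[C:6]1=[CH:2][C@:1]2(C)[N:8]=[N:9][C@H:5]1[N:7]=[N:10]2` is a single bicyclic molecule: C1 and C5 are the bridgeheads, linked by three bridges of two atoms each, C2-C6, N8-N9 and N10-N7, and each bridge is a double bond as drawn. C2-C6 is a triple bond in the alkyne and a double bond in the product. N10-N7 and N8-N9 each rise to a double bond, and C1-N10, N7-C5, C1-N8 and N9-C5 each drop to a single bond. C1 now holds the methyl group and bonds to C2, N8 and N10. C5 keeps its hydrogen and bonds to C6, N7 and N9, which places the methoxymethyl group on the carbon attached to C5. All energies are electronic energies in the gas phase; each reaction energy is taken between the separate, relaxed molecules of the two sides; both levels are run on one set of geometries, from B3LYP-D3(BJ)/def2-SVP. From B3LYP/def2-SVP to B3LYP-D3(BJ)/def2-SVP this step's reaction energy goes from -33.4 kcal/mol to -41.6 kcal/mol; that is a shift of -8.2 kcal/mol. For this class (182 counted steps), the median shift is -8.8 kcal/mol, with eight of ten between -11.0 kcal/mol and -6.9 kcal/mol; among those counted, this step lies inside that span. Given a further step of the class, the class's rule gives that step's reaction energy at B3LYP-D3(BJ)/def2-SVP as the one at B3LYP/def2-SVP less 8.8 kcal/mol, allowing 2.2 kcal/mol (how far that span reaches from its median); the margin is on the shift between the two levels alone, not on how accurate either level is. This step by the rule: -33.4 kcal/mol less 8.8 kcal/mol comes to -42.2 kcal/mol, where B3LYP-D3(BJ)/def2-SVP gives -41.6 kcal/mol, 0.6 kcal/mol away, inside the margin; without the median shift the two values lie 8.2 kcal/mol apart.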